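`FC(F)(F)S[C:5]([O:3][CH2:9][CH:7]=[CH2:2])=[S:4]`

The ring of atoms in which the bonds change has six members, running S4, C5, O3, C9, C7, C2 and back to S4. Which molecule becomes which? The reaction as drawn is `FC(F)(F)S[C:5]([O:3][CH2:9][CH:7]=[CH2:2])=[S:4]>>FC(F)(F)S[C:5](=[O:3])[S:4][CH2:2][CH:7]=[CH2:9]`.

The step drawn here, read from left to right, is a [3,3] rearrangement of an O-allylic thiono compound to the S-allylic thiolo compound, drawn as one step.

What is the molecule on the left, `[CH2:2]=[CH:7][CH2:9][O:3][C:5](=[S:4])SC(F)(F)F`? It is an allyl compound with its chain on oxygen. The methylene end C9 is bonded to O3, and the chain carries its double bond between C7 and C2, with C2 as the terminal carbon. O3 joins the chain to C5, a thiocarbonyl carbon, and the double bond of that group runs from C5 to S4.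

What is the molecule on the right, `[CH2:9]=[CH:7][CH2:2][S:4][C:5](=[O:3])SC(F)(F)F`? It is an isomer of the first, with the allyl chain on sulfur and a carbonyl group at C5.

Which bonds are new, and which are gone? One bond forms and one breaks: S4-C2 forms, and O3-C9 breaks. C5-O3 rises to a double bond, and S4-C5 drops to a single bond. In the chain, C9-C7 rises to a double bond, and C7-C2 drops to a single bond.

What else stands on the reacting atoms? C5 bears a trifluoromethylthio group, the one substituent on the ring atoms other than hydrogen. C9 and C2 each carry two hydrogens, and C7 carries one.

Throughout this class one molecule becomes another; everything here is at B3LYP-D3(BJ)/def2-SVP in the gas phase, the geometries and harmonic frequencies too; a reaction energy here is the product side's energy less the reactant side's, taken between the reactant and the product, each at its lowest located minimum; free energies are for ideal gases at 298.15 K, each species at 1 atm.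

A correction of -1.0 kcal/mol leads from this step's reaction energy of -13.2 kcal/mol in electronic energy to -14.2 kcal/mol in free energy.

-0.4 kcal/mol is the entropy term by itself: with the count of molecules unchanged, translation carries over and rotation nearly so; beside the entropy term stands -0.6 kcal/mol of zero-point energy and thermal enthalpy.

Taking every class together, over 14,077 computed steps in which one molecule becomes another, none larger than 26 non-hydrogen atoms, the corrections centre on a median of 0.0 kcal/mol, with four in five between -1.7 kcal/mol and +2.8 kcal/mol; where no class is known, nothing is added to the electronic reaction energy; keep a margin of 2.8 kcal/mol.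

In this one class 344 steps are counted: median correction -1.0 kcal/mol, four fifths of them between -1.8 kcal/mol and -0.2 kcal/mol; this step lies inside that range.

Knowing the class sharpens the estimate: take 1.0 kcal/mol off the electronic reaction energy of a further step to reach the one in free energy, margin 0.8 kcal/mol, that range's farthest reach from its median; the margins told here describe the correction's spread, not the reaction energy's accuracy.

Here the rule by the count of molecules leaves -13.2 kcal/mol as it stands, and the calculation gives -14.2 kcal/mol: a gap of 1.0 kcal/mol, inside that rule's margin of 2.8 kcal/mol.

With the class's median, -13.2 kcal/mol less 1.0 kcal/mol, the estimate for this step, -14.2 kcal/mol, meets the computed value to the tenth; of the two the class's rule lands nearer.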